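Good morning, everyone. Begin with the ring of atoms in which the bonds change, and to find it you need the step as drawn: `[CH2:9]=[NH+:1][CH2-:5].CCO[C:2](C)=[CH2:4]>>CCO[C@:2]1(C)[CH2:5][NH:1][CH2:9][CH2:4]1`. Which atoms belong to that ring? On the left you have N1 with a formal positive charge, joined to C9 by a double bond and to C5, which carries the formal negative charge. In the second reactant, C2 holds the methyl and the ethoxy group and has a double bond to the methylene carbon C4. Two bonds form, C9-C4 and C5-C2. C9-N1 drops to a single bond, and C4-C2 drops to a single bond as well. Count the atoms and you get C9, N1, C5, C2 and C4: at the saddle point these five reacting atoms form the ring, in the endo arrangement, with methyl as the reference group.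

As drawn, from left to right, this step is a 1,3-dipolar cycloaddition of an azomethine ylide to an alkene.

The saddle point and the minima on both sides were optimised at B3LYP-D3(BJ)/def2-SVP, and every other level you meet today is a single point on those geometries. Two questions are open. How high is the barrier, and what happens to the number when you change the level? Here the level is B3LYP-D3(BJ)/def2-SVP in the gas phase, energies are told in electronic energy and a barrier is measured from the separated molecules, save where something else is named. For the climb to the saddle point, the calculation arrives at a barrier that comes to 4.8 kcal/mol above the separated molecules, in electronic energy at B3LYP-D3(BJ)/def2-SVP in the gas phase. The whole step comes out with a reaction energy that comes to -60.2 kcal/mol between the separate, relaxed molecules of the two sides, in electronic energy at B3LYP-D3(BJ)/def2-SVP in the gas phase.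

Now leave the structures alone and change the basis set. What does B3LYP-D3(BJ)/def2-TZVP give you? You get a barrier that comes to 7.8 kcal/mol above the separated molecules, in electronic energy at B3LYP-D3(BJ)/def2-TZVP//B3LYP-D3(BJ)/def2-SVP in the gas phase. For the whole step, the same single points yield a reaction energy that comes to -54.5 kcal/mol between the separate, relaxed molecules of the two sides, in electronic energy at B3LYP-D3(BJ)/def2-TZVP//B3LYP-D3(BJ)/def2-SVP in the gas phase. Set the barrier beside your starting point: in electronic energy in the gas phase, the change from B3LYP-D3(BJ)/def2-SVP to B3LYP-D3(BJ)/def2-TZVP//B3LYP-D3(BJ)/def2-SVP raises the barrier, counted from the separated molecules, by 3.0 kcal/mol.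

Keep that basis set and take the next level, M06-2X/def2-TZVP. Here the climb stands at a barrier that comes to 7.5 kcal/mol above the separated molecules, in electronic energy at M06-2X/def2-TZVP//B3LYP-D3(BJ)/def2-SVP in the gas phase. The step as a whole has a reaction energy that comes to -63.8 kcal/mol between the separate, relaxed molecules of the two sides, in electronic energy at M06-2X/def2-TZVP//B3LYP-D3(BJ)/def2-SVP in the gas phase. Against your starting point, in electronic energy in the gas phase, the change from B3LYP-D3(BJ)/def2-SVP to M06-2X/def2-TZVP//B3LYP-D3(BJ)/def2-SVP raises the barrier, counted from the separated molecules, by 2.7 kcal/mol.

One level remains, ωB97M-V/def2-TZVP. What does it say? The saddle point now lies at a barrier that comes to 7.6 kcal/mol above the separated molecules, in electronic energy at ωB97M-V/def2-TZVP//B3LYP-D3(BJ)/def2-SVP in the gas phase. Across the step you find a reaction energy that comes to -67.5 kcal/mol between the separate, relaxed molecules of the two sides, in electronic energy at ωB97M-V/def2-TZVP//B3LYP-D3(BJ)/def2-SVP in the gas phase. Once more against your starting point, in electronic energy in the gas phase, the change from B3LYP-D3(BJ)/def2-SVP to ωB97M-V/def2-TZVP//B3LYP-D3(BJ)/def2-SVP raises the barrier, counted from the separated molecules, by 2.8 kcal/mol.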